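The case under discussion is this reaction, written with its reacting atoms labelled: `CC[C@H:1]([C:6](C)=[O:2])[Si:7](C)(C)C>>CC/[CH:1]=[C:6](\C)[O:2][Si:7](C)(C)C`. On the left stands a ketone. Its carbonyl carbon C6 carries a methyl group and the oxygen O2, and its third neighbour is C1. C1 bears one hydrogen, an ethyl group and a trimethylsilyl group, attached through Si7, besides its bond to C6. These four substituents all differ, and C1 is drawn as a stereocentre with a defined configuration. Si7 bears three methyl groups, and C1 is its fourth neighbour. On the right stands a silyl enol ether. O2 now links C6 to Si7. C6 keeps its methyl group, and C1 keeps its ethyl group and its hydrogen. C1 and C6 are joined by a double bond, drawn with a defined geometry that places the ethyl group and the methyl group on the same side. C1 is therefore no stereocentre in the product. The step drawn here, read from left to right, is a 1,3-shift of a silyl group from carbon to oxygen.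

Setting the two drawings against each other gives the account of the bonds. The bond Si7-O2 forms. The bond Si7-C1 breaks. C1-C6 rises to a double bond, and C6-O2 drops to a single bond. One bond thus forms and one breaks, while the other two bonds on the list change only in order. Nothing enters or leaves: reactant and product are isomers, built from the same atoms. The three methyl groups on Si7 travel with the silicon atom, and none of their bonds is among those that change. The same is true of the ethyl group on C1, the hydrogen on C1 and the methyl group on C6. The neighbours of the reacting atoms can be counted on each side. Si7 has four neighbours in both structures, with O2 in the place of C1. C6 has three neighbours in both. C1 goes from four neighbours to three, and O2 goes from one neighbour to two.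

Energies are electronic, at B3LYP-D3(BJ)/def2-SVP in the gas phase, counted from the minimum at the reactant end of the path; how far a bond has come means the share made of its change in Wiberg bond order between the path's two ends. The step has a barrier of 31.1 kcal/mol and a reaction energy of -9.2 kcal/mol. The saddle point in numbers: Si7-O2 1.98 Å (bond order 0.40) and Si7-C1 2.28 Å (bond order 0.36). 54%: so far, on the mean, the two forming and breaking bonds have come at the saddle point; over 56 steps of the class, computed alike, the median is 54%, and the middle eight tenths run from 52% to 55%: this step lies at that median. Halved at the median of their reaction energies, -7.7 kcal/mol, these steps show a median of 54% at the saddle points of the more downhill half and of 54% in the other half: within a point of each other: in this class the two halves do not part; this step is of the more downhill half. Three classes, computed alike and ordered by their median reaction energies, each with that median and, behind it, the median of how far the bonds have come at its saddle points: an oxidation of a sulfide or thiophene at sulfur by a peracid, 74 steps: -41.7 kcal/mol, 26%; this step's class, 56 steps: -7.7 kcal/mol, 54%; a [2+2] cycloreversion of a cyclobutanone to a ketene and an alkene, 34 steps: +22.7 kcal/mol, 52%. In this step's class the bonds have come within 2 points of the class's median in eight of ten or more of the steps: so much to allow for on a next step of the class. At the more reliable ωB97M-V/def2-TZVP the median reaction energy for the oxidation of a sulfide or thiophene at sulfur by a peracid would be about -52 kcal/mol in place of -41.7 kcal/mol.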